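A: The forecaster saw the two drawn structures, the list of bonds that change, the level and the medium. It saw no number of the calculation. The reactant is `O=C(O)[CH2:5][C:8]([N:4]=[CH2:7])=[CH2:3]` and the product is `O=C(O)[CH2:5][CH2:3][C-:8]=[N+:4]=[CH2:7]`.

B: What do the drawings alone say?

A: C5 is the methylene carbon that bears the carboxylic acid group. In the reactant it is bonded to C8, and C8 also holds the nitrogen N4 and the methylene carbon C3. C5-C8 breaks and C5-C3 forms. The three atoms C5, C3 and C8 make up the ring of the transition state. In the product C8 is drawn with a negative formal charge and N4 with a positive one.

B: How did the forecaster argue toward a barrier?

A: The forecaster reasoned that a neutral conjugated system offers no empty orbital or cationic centre to invite an alkyl shift. It reasoned that the acid group would give the migrating carbon no help. It thought that the transition state would have to weaken a carbon-carbon single bond and build a new one at a methylene carbon at once, so a very high barrier was expected.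

B: And the look of the transition state?

A: The forecaster judged that the charged cumulated product should lie high above the reactant. The transition state was therefore expected to resemble the product. The forecaster pictured the migrating carbon bridging the other two, with both partial bonds expected to be alike in length and the new one a shade the shorter.

B: Geometry next, then. What does the calculation give for the bridge?

A: The saddle point shows 2.08 Å for C5-C3 and 1.98 Å for C5-C8 at the transition state. The guess that the new bond would be the shorter of the two does not hold.

B: How far has each bond changed there?

A: A word on the measures: charges are IAO charges and bond orders are Wiberg bond orders in the IAO basis, at B3LYP-D3(BJ)/def2-SVP on the data set's geometries. The calculation gives a C5-C3 bond order of 0.46 at the transition state and a C5-C8 bond order of 0.40. On the share of each: C5-C3 stands at 47% of its change in bond order, and C5-C8 stands at 60% of its change in bond order. On the mean of the two: the two forming and breaking bonds have made 54% of their change in bond order on average.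

B: Now the energies. Under which convention?

A: Throughout, energies are given in electronic energy at B3LYP-D3/TZVP in the gas phase, unless something else is named, and a barrier is counted from the reactant as the data set optimised it on its own. The energies are the RGD1 data set's own, at B3LYP-D3/TZVP; the set assigned the saddle point to this reaction with a trained classifier and reports no path followed from it at a DFT level; bond orders and charges are ours, at B3LYP-D3(BJ)/def2-SVP on the data set's geometries. The calculation gives a 75.3 kcal/mol barrier in electronic energy at B3LYP-D3/TZVP in the gas phase (above the reactant as the data set optimised it on its own).

B: And the two sides against each other?

A: The calculation gives a reaction energy of 23.7 kcal/mol in electronic energy at B3LYP-D3/TZVP in the gas phase (between the molecules of the two sides, each as the data set optimised it on its own). For the way back it gives a reverse barrier of 51.6 kcal/mol in electronic energy at B3LYP-D3/TZVP in the gas phase (above the product as the data set optimised it on its own).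

B: Take the guesses one at a time. The barrier?

A: On the height: the blind forecast of 60.0 kcal/mol for the barrier in electronic energy at B3LYP-D3/TZVP in the gas phase (above the reactant as the data set optimised it on its own) came out 15.3 kcal/mol too low.

B: The forming bond?

A: On its length: the blind forecast of 2.05 Å for C5-C3 at the transition state came out 0.03 Å too short, which counts as a hit.

B: The breaking bond?

A: On its length: the forecast of 2.12 Å for C5-C8 came out 0.14 Å too long, which counts as a hit.

B: And the position of the transition state?

A: On that point, the blind forecast that the transition state would be late does not hold: this is a central transition state.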